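Problem. Two molecules exchange two hydrogen atoms in the step `[H]/[N:2]=[C:7](\C)O.N[NH:3][CH3:1]>>N[N:3]=[CH2:1].C[CH:7](O)[NH2:2]`. How high is the barrier of this step, and what is its reaction energy? For the convention, energies are given in electronic energy at B3LYP-D3/TZVP in the gas phase, unless something else is named, and a barrier is counted from the separate reactants, each as the data set optimised it on its own. The energies are the RGD1 data set's own, at B3LYP-D3/TZVP; the set assigned the saddle point to this reaction with a trained classifier and reports no path followed from it at a DFT level; bond orders and charges are ours, at B3LYP-D3(BJ)/def2-SVP on the data set's geometries.

Which bonds change? The reactants are `[H]/[N:2]=[C:7](\C)O` and `[CH3:1][NH:3]N`. In the second, C1 is the methyl carbon and carries H1, and N3 is the nitrogen next to it, which carries H3 and an amino group. In the other reactant, N2 is doubly bonded to C7, and C7 also bears a methyl group and a hydroxyl group. The products are `[CH2:1]=[N:3]N` and `C[CH:7]([NH2:2])O`. Setting the two sides next to each other, C1-H1 breaks and N3-H3 breaks, while H1-N2 forms and H3-C7 forms. C1-N3 rises to a double bond, and C7-N2 drops to a single bond.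

What shape does the saddle point have? The six named atoms C1, H1, N2, C7, H3 and N3 can be read round as one closed chain, so the reacting atoms form a ring of six atoms.

What would one expect for the barrier from the structures alone? The forecaster reasoned that the two hydrogens are sent to the unsuited partners. It thought that the hydrogen on carbon would rather go as a hydride to the carbon of the acceptor, and that the protic hydrogen on nitrogen would rather go to the nitrogen. The forecaster concluded that neither hydrogen could shift with clean ionic character, so the saddle point should sit high in energy. It expected the terminal amino group and the hydroxyl group to soften the cost somewhat, but it held that the cost of breaking a strong methyl bond to hydrogen would remain.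

How high is the barrier? The calculation gives a barrier of 51.1 kcal/mol in electronic energy at B3LYP-D3/TZVP in the gas phase (above the separate reactants, each as the data set optimised it on its own). On the height, the blind forecast of 41.0 kcal/mol for the barrier in electronic energy at B3LYP-D3/TZVP in the gas phase (above the separate reactants, each as the data set optimised it on its own) came out 10.1 kcal/mol too low.

What is the energy balance of the two sides? For the step as written the calculation gives a reaction energy of 6.1 kcal/mol in electronic energy at B3LYP-D3/TZVP in the gas phase (between the molecules of the two sides, each as the data set optimised it on its own). For the back reaction it gives a reverse barrier of 45.0 kcal/mol in electronic energy at B3LYP-D3/TZVP in the gas phase (above the separate products, each as the data set optimised it on its own).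

Where do the two hydrogens stand at the saddle point? The forecaster expected both hydrogens to lie roughly in the middle between their partners. It reasoned that the cleavage at carbon should be somewhat late because that bond is strong, so H1 should already be fairly close to N2. It thought that the cleavage at nitrogen should be somewhat earlier, so that H3 would still be nearer to N3 than to C7.

The geometry of the calculation has lengths of 1.29 Å for H3-C7 and 1.38 Å for H1-N2 and 1.37 Å for N3-H3 and 1.31 Å for C1-H1 at the transition state. For the hydrogen that leaves C1, the forecast of 1.36 Å for H1-N2 came out 0.02 Å too short, which counts as a hit. For the hydrogen that leaves N3, the forecast of 1.29 Å for N3-H3 came out 0.08 Å too short, which counts as a hit. Even so, H3 lies nearer to C7, so the guess that it would still be nearer to N3 did not hold.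

How far has each bond changed? In what comes next, bond orders are Wiberg bond orders in the IAO basis and charges are IAO charges, at B3LYP-D3(BJ)/def2-SVP on the data set's geometries. For the two new bonds, H3-C7 stands at 54% of its change in bond order at the transition state, and H1-N2 stands at 44% of its change in bond order. For the two bonds that break, N3-H3 stands at 55% of its change in bond order, and C1-H1 stands at 44% of its change in bond order. The cleavage at carbon is thus less advanced than the cleavage at nitrogen, the reverse of what the forecaster expected. Over all four, on average the four forming and breaking bonds stand at 49% of their change in bond order, and this is a central transition state. The calculation also gives a synchronicity of 0.93 at the transition state.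

What of the two bonds between heavy atoms in the ring? The saddle point shows a C1-N3 bond order of 1.27 at the transition state and a C7-N2 bond order of 1.31.

Answer: a barrier of 51.1 kcal/mol in electronic energy at B3LYP-D3/TZVP in the gas phase (above the separate reactants, each as the data set optimised it on its own); a reaction energy of 6.1 kcal/mol in electronic energy at B3LYP-D3/TZVP in the gas phase (between the molecules of the two sides, each as the data set optimised it on its own). A second calculation, at the more reliable ωB97M-V/def2-TZVP//B3LYP-D3(BJ)/def2-SVP and with each molecule at its lowest located minimum, gives this step a forward barrier of 58.1 kcal/mol.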